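Class, how high is the barrier of this step: `C1([C@H:8](OC(N1)=O)c1c(cccc1Cl)OCC=C)=O.C1([N:1]([O:4])C(=O)c2ccccc21)=O>>N1C(=O)O[C:8](C1=O)c1c(cccc1OCC=C)Cl.c1ccc2c(c1)C(=O)[N:1](C2=O)[OH:4]`? In kind, the step is a hydrogen atom transfer to the phthalimide N-oxyl radical.

Read the drawing with me, and begin with the bonds. Which ones have to change as drawn? H8-O4 forms and C8-H8 breaks, and H8 is the one atom that changes partners.

What surrounds the carbon that gives up H8? The substrate holds a five-membered ring with one oxygen, one nitrogen and two carbonyl groups. C8 is the remaining atom of that ring, bonded to the ring oxygen and to one of the carbonyl carbons. C8 also carries H8 and a benzene ring. On that benzene ring, the carbon bonded to C8 has a chlorine-bearing neighbour on one side and an allyloxy-bearing neighbour on the other.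

And what receives H8? The phthalimide oxyl has a five-membered ring fused to a benzene ring, with two carbonyl groups flanking the ring nitrogen. That nitrogen is N1, and it carries O4.

Now you have two questions to put to the transition state. How long is each of the two bonds around H8 there? The transition state has 1.20 Å for H8-O4 and 1.37 Å for C8-H8. What are your yardsticks for those lengths? They are C8-H8 at 1.09 Å at the reactant end of the path and H8-O4 at 0.98 Å at the path's end.

What about N1-O4, the bond right beside the new one? The computation gives N1-O4 of length 1.25 Å in the path's first minimum, N1-O4 at 1.32 Å in the transition structure and N1-O4 at 1.37 Å at the path's end.

Now to the energies. For these, barriers count from the partners' complex, as gas-phase free energy (298 K, 1 atm, low modes treated after Grimme). Both energies and geometries were produced by OrbMol v2, which is a neural network potential. The potential approximates ωB97M-V/def2-TZVPD. A small network trained on related steps at the potential's target DFT level corrected each electronic energy.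

So, back to the opening question: how high is it? For this hydrogen transfer, the calculation returns an activation barrier of 22.8 kcal/mol. And what is the energy balance of the step? It comes with a 1.4 kcal/mol reaction energy between the two end minima, the products staying together as one complex. The barrier counts from a single conformer and arrangement of the partners, and a lower one may exist. The drawing leaves out a hydrogen bond from the former H8 to a bridging oxygen, present at the end. Thermal terms stem from the potential without the correction.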